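The bonds that change belong to this copper hydride complex of an alkene: `[CuH:5]<-1<-2(<-[CH2:1]=[CH:4]2Cn2c(c3c(c(n2)Cc2ccc(cc2)Cl)cccc3)=O)<-[P](C)(c2c([P:3]1(C)C)cccc2)C>>[Cu:5]<-1([C@@H:4](Cn2c(=O)c3c(c(n2)Cc2ccc(cc2)Cl)cccc3)[CH3:1])<-[P](C)(C)c2c([P:3]1(C)C)cccc2`

In the drawing C1-H5 forms, and Cu5-H5 and Cu5-C1 break. The step is the shift of a hydride from copper to the end carbon of a bound alkene. In the starting complex Cu5 carries bis(dimethylphosphino)benzene. Its two phosphorus atoms, P3 among them, each carry two methyl groups, sit on neighbouring carbons of the benzene ring and form a chelate ring with the metal. Next to them, Cu5 carries H5 and holds the alkene C4-C1 side-on. Behind the geometries and energies stands OrbMol v2, a neural network potential; OrbMol v2 approximates ωB97M-V/def2-TZVPD, and a small network trained at that level on like steps corrected geometries and energies alike. In the drawing, C1 is the terminal carbon of that alkene. C4 bears a methylene group leading to the ring nitrogen of a phthalazinone, and that ring system also carries a chlorobenzyl group. On the product side, Cu5 is an alkyl copper with a single bond to C4, which is now a stereocentre, and C1 has become a methyl group holding the former H5. This is a single step of the cycle, from a complex treated as formed.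

Three questions come off the drawing. What about the opposite addition? The direction of addition was set by the drawing and not found by the calculation, and the direction with Cu5 on C1 is not told here. Does the hydride go for the alkene ahead of the phthalazinone carbonyl or the chloroarene? Whether the hydride would take another group of the molecule first was not examined. Which spin state do the three points take? All three points were computed with paired spins, as a singlet.

Now the shape, beginning with the moving hydrogen. Cu5-H5 goes from 1.59 Å in the reactant form to 1.61 Å at the saddle, and at the saddle point C1-H5 is 1.67 Å, in the product form 1.09 Å. Next come the carbons on the metal. Cu5-C1 goes from 2.11 Å in the reactant form to 2.08 Å at the saddle point and to 3.00 Å in the product form. Cu5-C4 is 1.99 Å in the product form. The old alkene unit follows. At the saddle point C4-C1 is 1.42 Å; it is 1.37 Å in the reactant form and 1.53 Å in the product form. The chelate stays on the metal through all of this. At the saddle point Cu5-P3 is 2.24 Å, in the product form 2.32 Å.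

Counting starts at the first minimum, in gas-phase electronic energy. The step needs a climb of 9.6 kcal/mol to the saddle point. One starting conformer underlies the barrier. The step ends 17.2 kcal/mol below its start. The electronic energies hold no zero-point energy, and a hydrogen moves in this step.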